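The forecaster could see the structures, the bonds that change, the level and the medium. It could see no number from the calculation. I start where it started, with the drawing.

`C/[C:2]([CH3:7])=[C:9](\c1c(F)c(F)c(F)c(F)c1F)[CH:6]=[O:3]>>C[C:2](=[CH2:7])/[C:9](c1c(F)c(F)c(F)c(F)c1F)=[CH:6]\[OH:3]`

The step drawn here, read from left to right, is a [1,5] sigmatropic shift of hydrogen from a methyl group, cis to the carbonyl group, to the oxygen of an enone or enal, giving a dienol.

I read the atoms one by one. C2 carries two methyl groups, and C7 is one of them. C2 is double-bonded to C9. C9 carries the pentafluorophenyl ring and C6. C6 is the aldehyde carbon, and O3 is its oxygen. That settles the skeleton.

Now the changes. H7 sits on C7 in the reactant and on O3 in the product. H7-C7 breaks. H7-O3 forms. C7-C2 rises to a double bond. C9-C6 rises to a double bond. C2-C9 drops to a single bond. C6-O3 drops to a single bond. I have the whole drawn change, so I go to the forecast.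

The forecaster reasoned that the aldehyde was the more stable tautomer. It thought that a carbonyl group was worth more than what the dienol offered, so the step should run uphill. The forecaster concluded that the transition state would be late and should resemble the product. H7 should be well detached from C7 and already close to O3. The forecaster thought that the methyl carbon-hydrogen bond was only moderately activated. Breaking it would push the barrier up. The forecaster judged that the pentafluorophenyl group would offer little help. The forecaster inferred one figure for the barrier and one length each for H7-C7 and H7-O3.

Those are the commitments. I take them one at a time, and I begin with the geometry.

Is there a saddle point for this motion? The calculation has one, with a single imaginary frequency of 1733i cm-1. Of the stretching of the two forming and breaking bonds in the imaginary mode, H7-O3 makes up 54%.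

I take the breaking bond next. The reactant has H7-C7 at 1.10 Å at the reactant end of the path. The optimised saddle point has H7-C7 at 1.38 Å at the transition state. The forecast of 1.42 Å for H7-C7 is 0.04 Å longer than the calculated value and counts as a hit.

Now the oxygen side, read from the far end. The dienol has H7-O3 at 0.98 Å at the product end of the path. The saddle point has H7-O3 at 1.25 Å at the transition state. The forecast of 1.22 Å for H7-O3 is 0.03 Å shorter than the calculated value and counts as a hit.

Lengths alone leave me short of the electrons, so I turn to those. The charges are IAO charges and the bond orders are of Wiberg's kind, in the IAO basis, at B3LYP-D3(BJ)/def2-SVP.

The moving atom comes into view with an H7-C7 bond order of 0.44 at the transition state and an H7-O3 bond order of 0.41. Along the carbon chain the saddle point has a C7-C2 bond order of 1.39 and a C9-C6 bond order of 1.36. The same structure has a C2-C9 bond order of 1.30 and a C6-O3 bond order of 1.46.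

Now the look of the saddle point. H7-C7 stands at 55% of its change in bond order, and H7-O3 stands at 51% of its change in bond order. On average the two forming and breaking bonds stand at 53% of their change in bond order. The blind forecast that the transition state would be late does not hold: the saddle point is central. At the transition state, H7-C7 and H7-O3 are about equally far along. Along the path the bonds change in one stage.

I check the charges, each beside its value in the reactant. For the moving atom I have H7 with a charge of 0.16 e at the reactant end of the path, then H7 with a charge of 0.27 e at the transition state. For the carbon it leaves I have C7 with a charge of -0.39 e at the reactant end of the path, then C7 with a charge of -0.45 e at the transition state. For the oxygen it reaches I have O3 with a charge of -0.39 e at the reactant end of the path, then O3 with a charge of -0.41 e at the transition state.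

That leaves the energies. Unless the sentence names something else, read every energy as electronic energy at ωB97M-V/def2-TZVP on geometries from B3LYP-D3(BJ)/def2-SVP in the gas phase and every barrier as measured from the minimum at the reactant end of the path.

I take the two ends of the path. The dienol comes with a reaction energy that comes to 8.6 kcal/mol in electronic energy between the minima at the two ends of the path at ωB97M-V/def2-TZVP//B3LYP-D3(BJ)/def2-SVP in the gas phase.

One question remains: how high does the saddle point stand? The calculation gives a barrier of 29.2 kcal/mol in electronic energy above the minimum at the reactant end of the path at ωB97M-V/def2-TZVP//B3LYP-D3(BJ)/def2-SVP in the gas phase. The blind forecast of 40.0 kcal/mol for the barrier in electronic energy above the minimum at the reactant end of the path at ωB97M-V/def2-TZVP//B3LYP-D3(BJ)/def2-SVP in the gas phase lies 10.8 kcal/mol over the calculated value.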